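`C=[CH:4][NH:9][C:6](=C)[OH:2]`

Two carbons flank the nitrogen N9 in the reaction as drawn, `C=[CH:4][NH:9][C:6](=C)[OH:2]>>C=[CH:4][OH:2].C=[C:6]=[NH:9]`: C4 is the inner carbon of a vinyl group, and C6 carries a hydroxyl group and a methylene end. A carbon-oxygen bond forms, a carbon-nitrogen bond breaks, a carbon-oxygen bond breaks and a carbon-nitrogen single bond becomes a double bond: this step and the other members of its class, steps that start from one molecule, taken from two public data sets and computed anew, share this pattern of bonds. The sorting looks at the changing bonds and at which of them share an atom, at nothing beyond in the molecule; the members hold up to 10 non-hydrogen atoms. The reactant `C=[CH:4][NH:9][C:6](=C)[OH:2]` is an open chain with no ring and six non-hydrogen atoms. N9, O2 and C4 each bear one hydrogen, and C6 bears none. O2 is bound to C6 and stands three bonds from C4, through C6 and N9. N9 is the one atom that links the two halves of the chain, each of which ends in a methylene group. C4-O2 forms, N9-C4 breaks and C6-O2 breaks, while N9-C6 rises to a double bond. At the saddle point the reacting atoms C4, N9, C6 and O2 form a ring of four atoms. One molecule gives two. In `C=[CH:4][OH:2]`, vinyl alcohol, C4 bears the hydroxyl group where the reactant has N9. In `C=[C:6]=[NH:9]`, C6 bears no oxygen and stands between two double bonds, one to N9 and one to its methylene end, and N9 is bound to C6 alone among the heavy atoms. Measured from the minimum at the reactant end of the path, the two barriers share one level, B3LYP-D3(BJ)/def2-SVP, which also gave geometries and harmonic frequencies; the gas counts as ideal, 1 atm, 298.15 K; in this class one molecule passes through the saddle point. A free energy of activation holds more than the electronic barrier: the changes in zero-point energy and thermal enthalpy, and the entropy change times minus the temperature. In electronic energy the barrier is 92.9 kcal/mol, in free energy 90.4 kcal/mol: this step's correction comes to -2.5 kcal/mol. 134 steps of the class are counted: their median correction is -2.9 kcal/mol, and four of five run from -4.4 kcal/mol to -1.5 kcal/mol; this step's correction lies inside that range. A margin of 1.5 kcal/mol around the electronic barrier less 2.9 kcal/mol took in at least four in five of these steps: keep it for a further step. Here: 90.0 kcal/mol with the median correction, 90.4 kcal/mol by the calculation: 0.4 kcal/mol apart, inside the margin.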